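`[CH:9]#[N+:1][O-:5].O=C1C=CC(=O)N1C[CH:8]=[CH2:7]>>O=C1C=CC(=O)N1C[C@H:8]1[CH:9]=[N:1][O:5][CH2:7]1`

`Cl[C:9]#[N+:1][O-:5].O=C1C=CC(=O)N1C[CH:8]=[CH2:7]>>O=C1C=CC(=O)N1C[C@@H:8]1[C:9](Cl)=[N:1][O:5][CH2:7]1`

As drawn, from left to right, either reaction is a 1,3-dipolar cycloaddition of a nitrile oxide to an alkene.

One group separates the two drawings: C9 of the nitrile oxide carries a hydrogen atom in the hydrogen member and a chlorine atom in the chloro member. In both members the nitrile oxide is a three-atom unit, with C9 triple-bonded to N1 and N1 bonded to O5, a plus charge drawn on N1 and a minus charge on O5. The partner is the same molecule in both: a maleimide ring with an allyl chain on its nitrogen. That chain ends in the C8-C7 double bond, where C7 is the terminal methylene end and C8 is the carbon next to the linking methylene. The ring's own carbon-carbon double bond and its two carbonyl groups are drawn unchanged in the products. Two bonds form in the same step, C9-C8 and O5-C7, and no bond breaks in the drawing. C8-C7 drops to a single bond, and C9-N1 is drawn double in the product. The changed group sits directly on a reacting atom: C9, one end of the new C9-C8 bond. Each product is a five-membered isoxazoline ring, built from C8, C9, N1, O5 and C7, with no formal charges. C9 keeps its hydrogen or chlorine atom, and the maleimide hangs from C8 through the linking methylene.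

No lower barrier is named where the two lie within 1.0 kcal/mol; the two barriers have one kind of zero: the separated molecules; the energies at both levels rest on the geometries optimised at B3LYP-D3(BJ)/def2-SVP; every barrier below is an electronic energy in the gas phase.

At B3LYP/def2-SVP the barrier is 16.0 kcal/mol for the hydrogen member and 10.6 kcal/mol for the chloro member: the chloro member has the lower one, by 5.4 kcal/mol.

At B3LYP-D3(BJ)/def2-SVP the calculation gives 9.3 kcal/mol for the hydrogen member and 2.7 kcal/mol for the chloro member; between the two lies a gap of 6.6 kcal/mol, the chloro member being the lower.

With the change of level the hydrogen member's barrier moves by -6.7 kcal/mol and the chloro member's by -7.9 kcal/mol; the gap, the chloro member's barrier less the hydrogen member's, goes from -5.4 kcal/mol to -6.6 kcal/mol: a move of 1.2 kcal/mol.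

With 781 pairs of 884 reactions of this class counted, the median size of a barrier's move is 7.6 kcal/mol, that of a gap's move 0.5 kcal/mol; 1.2 kcal/mol or less holds for eight of ten gaps; among the 420 pairs with a called gap at B3LYP/def2-SVP the order is the same at B3LYP-D3(BJ)/def2-SVP for 353, the other way round for 8 and too close to call for 59; this pair is among those counted.

As for a further pair of this class, the gap at B3LYP-D3(BJ)/def2-SVP is estimated as the gap at B3LYP/def2-SVP, plus or minus 1.2 kcal/mol in eight cases of ten; a single barrier is another matter: its median move, 7.6 kcal/mol, is at least twice the gap's, 0.5 kcal/mol; the 1.2 kcal/mol comes from the spread of the gaps' moves and holds nothing of the error of either level.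

This pair's own move of the gap, 1.2 kcal/mol, lies within the 1.2 kcal/mol of eight in ten; the pair's order holds: the chloro member has the lower barrier at B3LYP/def2-SVP and at B3LYP-D3(BJ)/def2-SVP.

How often such an estimate holds was counted on some computed cases of the class; for further cases it may hold less often.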